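`O=[C:9]=[N:3][N:5](O)[CH3:4]`

What happens to the atoms of this molecule in this step?

The ring in which the bonds change is made of four reacting atoms at the saddle point, C4, N3, C9 and N5, of the step `O=[C:9]=[N:3][N:5](O)[CH3:4]>>O=[C:9]1[N:3]([CH3:4])[N:5]1O`. A class here gathers steps in which the same bonds change; in this step two carbon-nitrogen bonds form, a carbon-nitrogen bond breaks and a carbon-nitrogen double bond becomes a single bond; its fellow members are steps that start from one molecule, from a public data set, recomputed here. Of a structure only the changing bonds, and which of them have an atom in common, decide on membership; 10 non-hydrogen atoms is the largest member's size.

Let us read the reactant from its drawing. It is an open chain with no ring and no formal charge. Its nitrogen N5 carries three neighbours: the methyl carbon C4, a hydroxyl group and the nitrogen N3. N3 belongs to an isocyanate group, and it has a double bond to the carbon C9. C9 has a second double bond to an oxygen atom, and it bears no hydrogen. Reactant and product hold the same atoms, so this is a rearrangement of one molecule.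

Now the changes. The methyl carbon C4 changes its partner: the C4-N5 bond breaks and the C4-N3 bond forms. The new N5-C9 bond forms in the same step, and N3-C9 drops to a single bond. The product has a three-membered ring of N3, N5 and C9, in which C9 is a carbonyl carbon, N3 bears the methyl group and N5 bears the hydroxyl group.

B3LYP-D3(BJ)/def2-SVP, gas phase, for energies, geometries and harmonic frequencies alike; in this class one molecule passes through the saddle point, and both barriers count from the minimum at the reactant end of the path. To the electronic barrier is added the change in zero-point energy, the energy that a molecule's vibrations keep even at absolute zero. This step has an electronic barrier of 89.2 kcal/mol; with zero-point energy it stands at 86.8 kcal/mol: a correction of -2.4 kcal/mol. In the 97 steps counted for this class the median correction is -1.9 kcal/mol, four in five from -3.4 kcal/mol to -1.0 kcal/mol; this step's correction lies inside that range. An estimate for a further step of the class: its electronic barrier with 1.9 kcal/mol taken off, give or take 1.5 kcal/mol; at least four counted steps in five bear that out. Here: 87.3 kcal/mol with the median correction, 86.8 kcal/mol by the calculation: 0.5 kcal/mol apart, inside the margin.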